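How high does the path climb when a carbon atom with only two bonds takes both silicon and hydrogen from one molecule? The step reads `CC[O:4][C:6]COC(F)(F)F.C1CC1[SiH3:7]>>CC[O:4][C@@H:6](COC(F)(F)F)[SiH2:7]C1CC1`. The step drawn here, read from left to right, is an insertion of a singlet carbene into the Si-H bond of a hydrosilane. Partner A is `CC[O:4][C:6]COC(F)(F)F`, which bears O4 and C6, and partner B is `[SiH3:7]C1CC1`, which bears H7 and Si7. In partner A, C6 carries O4 of the ethoxy group and a methylene group that bears the trifluoromethoxy group, and it has no hydrogen of its own. In partner B, Si7 carries the cyclopropyl ring and three hydrogens, one of them H7. Two bonds form, C6-Si7 and C6-H7, and one breaks, Si7-H7. H7 leaves Si7 for C6, while Si7 itself becomes attached to C6. In the product, C6 carries O4, the methylene group, Si7 and the former H7, and silicon keeps the cyclopropyl ring and two hydrogens. Three questions are open from the drawing. Do the two new bonds grow at one pace? Where between reactants and product does the saddle point lie? Which partner passes electrons to which?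

By bond order is meant the Wiberg bond order in the IAO basis, by charge the IAO charge, at B3LYP-D3(BJ)/def2-SVP. The optimised saddle point has 2.43 Å for C6-Si7 and 2.12 Å for C6-H7 and 1.52 Å for Si7-H7 at the transition state. The reference points along the path are Si7-H7 at 1.49 Å at the reactant end of the path, C6-Si7 at 1.91 Å at the product end of the path and C6-H7 at 1.11 Å. How far has each bond come? C6-Si7 has made 30% of its change in bond order at the transition state, C6-H7 has made 11% of its change in bond order, and Si7-H7 has made 14% of its change in bond order. At the transition state, C6-H7 is less advanced than C6-Si7. The three forming and breaking bonds have made 18% of their change in bond order on average at the transition state, and the saddle point is early. What of the bond from C6 to the ethoxy oxygen? The saddle point holds O4-C6 with a bond order of 1.46 at the transition state.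

Turning to the direction of electron flow, among the frontier orbitals the gap from the HOMO of partner A to the LUMO of partner B at B3LYP-D3(BJ)/def2-SVP, 6.9 eV, and the gap from the HOMO of partner B to the LUMO of partner A at B3LYP-D3(BJ)/def2-SVP, 6.8 eV, are about the same. The charges of the two partners give the direction: partner A has given up 0.06 e of charge at the transition state, and partner B has taken up 0.06 e of charge at the transition state.

What follows is free energy (low modes after Grimme, 1 atm) at ωB97X-D/def2-SVP on geometries from B3LYP-D3(BJ)/def2-SVP in the gas phase, with each barrier counted from the separated molecules, wherever nothing else is named. What does it cost to bend each partner into shape? The electronic distortion energy of partner B at B3LYP-D3(BJ)/def2-SVP in the gas phase, 5.0 kcal/mol, is larger than that of partner A, 2.1 kcal/mol. Against this cost stands an electronic interaction energy of -10.3 kcal/mol between the two distorted partners at the transition state at B3LYP-D3(BJ)/def2-SVP in the gas phase. The path from the two partners to the product passes over a barrier that comes to 12.1 kcal/mol above the separated molecules, in free energy (low modes after Grimme, 1 atm) at ωB97X-D/def2-SVP//B3LYP-D3(BJ)/def2-SVP in the gas phase. The step closes with a reaction energy of -61.0 kcal/mol between the separate, relaxed molecules of the two sides, in free energy (low modes after Grimme, 1 atm) at ωB97X-D/def2-SVP//B3LYP-D3(BJ)/def2-SVP in the gas phase.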